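`COC1=[CH:7][C@H:10]2[N:3]=[N:9][C@:4]1(C)[N:2]=[N:1]2`

What sits on C4 and C10, the two bridgeheads of the bicycle, in the step `COC1=[CH:7][C@H:10]2[N:3]=[N:9][C@:4]1(C)[N:2]=[N:1]2>>COc1[c:4](C)[n:9][n:3][cH:10][cH:7]1.[N:1]#[N:2]`? C4 carries a methyl group and stands next to the carbon that bears the methoxy group. C10 carries a hydrogen and stands next to C7. Three bridges of two atoms each join the bridgeheads: N2 with N1, N9 with N3, and C7 with the methoxy carbon.

Two bonds break, C4-N2 and N1-C10. N2 and N1 leave as `N#N`, and the atoms left behind form the six-membered ring of `COc1ccnnc1C`. The step drawn here, read from left to right, is a retro-Diels-Alder loss of dinitrogen from the bicyclic adduct of an azine and an alkyne.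

What has to be known here? How high is the saddle point between the bicycle and these products, and how far does that number differ from level to level? The saddle point and the minima on both sides were optimised at B3LYP-D3(BJ)/def2-SVP, and every other level is a single point on those structures.

What follows is electronic energy at B3LYP-D3(BJ)/def2-SVP in the gas phase, with each barrier counted from the reactant at its lowest located minimum, wherever nothing else is named. The calculation finds a 1.0 kcal/mol barrier at B3LYP-D3(BJ)/def2-SVP in the gas phase, in electronic energy, above the reactant at its lowest located minimum. Taken one functional after another, the single points open with a 0.8 kcal/mol barrier at B3LYP/6-31G(d)//B3LYP-D3(BJ)/def2-SVP in the gas phase, in electronic energy, above the reactant at its lowest located minimum. Beside it stands a 0.9 kcal/mol barrier at B3LYP/def2-SVP//B3LYP-D3(BJ)/def2-SVP in the gas phase, in electronic energy, above the reactant at its lowest located minimum. Next in line is a 1.8 kcal/mol barrier at M06-2X/6-31G(d)//B3LYP-D3(BJ)/def2-SVP in the gas phase, in electronic energy, above the reactant at its lowest located minimum. Then comes a 2.2 kcal/mol barrier at PBE0-D3(BJ)/def2-SVP//B3LYP-D3(BJ)/def2-SVP in the gas phase, in electronic energy, above the reactant at its lowest located minimum. The last of them is a 1.9 kcal/mol barrier at PBE0-D3(BJ)/def2-TZVP//B3LYP-D3(BJ)/def2-SVP in the gas phase, in electronic energy, above the reactant at its lowest located minimum.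

And what separates the two ends of the step? For the relaxed bicycle and its products, the optimisation level brings a -62.1 kcal/mol reaction energy at B3LYP-D3(BJ)/def2-SVP in the gas phase, in electronic energy, between the separate, relaxed molecules of the two sides. The single points in the same order start with a -65.3 kcal/mol reaction energy at B3LYP/6-31G(d)//B3LYP-D3(BJ)/def2-SVP in the gas phase, in electronic energy, between the separate, relaxed molecules of the two sides and a -67.1 kcal/mol reaction energy at B3LYP/def2-SVP//B3LYP-D3(BJ)/def2-SVP in the gas phase, in electronic energy, between the separate, relaxed molecules of the two sides. After these stands a -61.1 kcal/mol reaction energy at M06-2X/6-31G(d)//B3LYP-D3(BJ)/def2-SVP in the gas phase, in electronic energy, between the separate, relaxed molecules of the two sides. The list closes with a -54.7 kcal/mol reaction energy at PBE0-D3(BJ)/def2-SVP//B3LYP-D3(BJ)/def2-SVP in the gas phase, in electronic energy, between the separate, relaxed molecules of the two sides and a -57.0 kcal/mol reaction energy at PBE0-D3(BJ)/def2-TZVP//B3LYP-D3(BJ)/def2-SVP in the gas phase, in electronic energy, between the separate, relaxed molecules of the two sides.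

One question remains: how far does each single-point barrier lie from the barrier at the level of the optimisation? Beginning with the first single point, from B3LYP-D3(BJ)/def2-SVP to B3LYP/6-31G(d)//B3LYP-D3(BJ)/def2-SVP the barrier, counted from the reactant at its lowest located minimum, moves by 0.2 kcal/mol: the two values count as about the same; both barriers are in electronic energy in the gas phase. For the second, from B3LYP-D3(BJ)/def2-SVP to B3LYP/def2-SVP//B3LYP-D3(BJ)/def2-SVP the barrier, counted from the reactant at its lowest located minimum, moves by 0.1 kcal/mol: the two values count as about the same; both barriers are in electronic energy in the gas phase. For the third, from B3LYP-D3(BJ)/def2-SVP to M06-2X/6-31G(d)//B3LYP-D3(BJ)/def2-SVP the barrier, counted from the reactant at its lowest located minimum, moves by 0.8 kcal/mol: the two values count as about the same; both barriers are in electronic energy in the gas phase. For the fourth, from B3LYP-D3(BJ)/def2-SVP to PBE0-D3(BJ)/def2-SVP//B3LYP-D3(BJ)/def2-SVP the barrier, counted from the reactant at its lowest located minimum, rises by 1.2 kcal/mol; both barriers are in electronic energy in the gas phase. For the fifth, from B3LYP-D3(BJ)/def2-SVP to PBE0-D3(BJ)/def2-TZVP//B3LYP-D3(BJ)/def2-SVP the barrier, counted from the reactant at its lowest located minimum, moves by 0.9 kcal/mol: the two values count as about the same; both barriers are in electronic energy in the gas phase.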